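Take the reaction as drawn, `COC(=O)[C@]1(OC(C)=O)C[C@@H:4]2[N:5]=[N:9][C@@:8]1(C)[N:3]=[N:6]2>>COC(=O)[C@]1(OC(C)=O)C[CH:4]=[N:5][N:9]=[C:8]1C.[N:6]#[N:3]`, and look at what sits on its reacting atoms. As drawn, from left to right, this step is a retro-Diels-Alder loss of dinitrogen from the bicyclic adduct of an azine and an alkene. What do you see at C8? A methyl group, with N3 and N9 as its two nitrogen neighbours, and next door a ring carbon that carries a methyl ester group and an acetoxy group. And at C4? One hydrogen, with N5 and N6 as its nitrogen neighbours, and next door a methylene group that links it to that substituted carbon. You can read C4 and C8 as the two bridgeheads of the bicycle, and you can count three bridges of two atoms between them: N5 and N9, joined by a double bond; N3 and N6, joined by a double bond; and the methylene group with the substituted carbon. Which bonds have to go? Two bonds break, C8-N3 and N6-C4, and the N3-N6 unit leaves as dinitrogen, in which N3-N6 rises to a triple bond. And what is new in the other product? It has one six-membered ring, in which C4-N5 and C8-N9 each rise to a double bond and N5-N9 drops to a single bond. C4 now bears its hydrogen at one end of this new unit, and C8 bears its methyl group at the other. Both barriers are electronic energies in the gas phase, counted from the reactant at its lowest located minimum, on geometries from B3LYP-D3(BJ)/def2-SVP. 9.8 kcal/mol at M06-2X/def2-TZVP, 11.1 kcal/mol at ωB97M-V/def2-TZVP: this step's barrier moves by +1.3 kcal/mol between the two. In its class, 376 steps computed alike, the same change comes to +1.3 kcal/mol in the median and to between +1.2 kcal/mol and +1.5 kcal/mol in eight of ten: this step lies inside that span. The barrier at M06-2X/def2-TZVP with the class's median added came within 0.2 kcal/mol of the barrier at ωB97M-V/def2-TZVP in eight of ten or more of these steps: allow for as much on a next step of the class. If nothing is added, this step's barrier at M06-2X/def2-TZVP is 1.3 kcal/mol off the one at ωB97M-V/def2-TZVP; once the median is added the distance is 0.0 kcal/mol (the sum: 11.1 kcal/mol): within the allowance. This step belongs to the 376 steps counted.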